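`COC(=O)C[C@:4]1([C:1](C)=O)[CH:7]=[CH:2][CH:6]=[CH:5]1`

Two carbon groups share the ring atom C4 in `COC(=O)C[C@:4]1([C:1](C)=O)[CH:7]=[CH:2][CH:6]=[CH:5]1>>COC(=O)C[C:4]1=[CH:5][CH:6]=[CH:2][C@@H:7]1[C:1](C)=O`: an acetyl group, joined through its carbonyl carbon C1, and a methylene group that leads on to a methyl ester. The step drawn here, read from left to right, is a [1,5]-sigmatropic shift of an acyl group around a cyclopentadiene ring.

The reactant is a cyclopentadiene in which C4 is the saturated ring carbon, with four bonds to carbon and no hydrogen. Its two ring neighbours, C5 and C7, each carry one hydrogen, and each belongs to a ring double bond: C7 is double-bonded to C2, and C5 to C6. C2 and C6 are joined to each other by a single bond and carry one hydrogen apiece, which completes the five-membered ring of C4, C7, C2, C6 and C5. On C1 sit the methyl group and the carbonyl oxygen of the acetyl group, and none of the bonds to them changes in this step. The methylene carbon of the ester side chain is bonded to C4 on both sides of the arrow.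

Six bonds change. C1-C4 breaks and C1-C7 forms, and the five ring atoms remain joined in one ring throughout the drawn change. Within that ring, C4-C5 rises to a double bond and C2-C6 rises to a double bond, while C7-C2 drops to a single bond and C6-C5 drops to a single bond. In the product the saturated ring carbon is C7, which bears the acetyl group and one hydrogen, and C4 is now a doubly bonded ring carbon that bears the ester side chain alone.

Gas phase, electronic energies, barriers from the reactant at its lowest located minimum; the geometries come from B3LYP-D3(BJ)/def2-SVP. This step's barrier reads 19.9 kcal/mol at B3LYP/def2-SVP and 20.3 kcal/mol at B3LYP-D3(BJ)/def2-SVP, a move by +0.4 kcal/mol. The 136 steps of its class computed alike show +0.4 kcal/mol in the median for that change, eight of ten between -0.3 kcal/mol and +1.2 kcal/mol: this step lies inside that span. A small median move, +0.4 kcal/mol: what counts on a next step of this class computed alike is the allowance, 0.8 kcal/mol around the barrier at B3LYP/def2-SVP with the median added: it held in eight of ten or more of these steps. For this step the sum is 20.3 kcal/mol and the barrier at B3LYP-D3(BJ)/def2-SVP 20.3 kcal/mol: 0.0 kcal/mol apart, within the allowance; taken as it is, the barrier at B3LYP/def2-SVP misses that at B3LYP-D3(BJ)/def2-SVP by 0.4 kcal/mol; this step is one of the 136 steps counted.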